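Bonds to make and break, reading `CC[C:3]#[N+:7][CH2-:9].COC(OC)[C:6]#[C:2]C>>CC[C:3]1=[N:7][CH2:9][C:2](C)=[C:6]1C(OC)OC`: C3-C6 and C9-C2 form, and nothing breaks outright.

The step drawn here, read from left to right, is a 1,3-dipolar cycloaddition of a nitrile ylide to an alkyne.

Left side, the ylide: a three-atom chain of C9, N7 and C3, with a formal negative charge on C9 and a formal positive charge on N7. C9 is a methylene end carrying two hydrogens. C3 carries an ethyl group and is the carbon of the carbon-nitrogen triple bond. The other reactant is an alkyne with C6-C2 as its triple bond, a methyl group on C2 and a dimethoxymethyl group on C6.

Right side: one neutral molecule, a five-membered ring with one nitrogen. Going round it: C3, N7, C9, C2, C6, back to C3. C6-C2 is a double bond there, and the carbon-nitrogen triple bond of the ylide is a double bond too. C9 is a ring methylene between N7 and C2, and neither C9 nor N7 has a formal charge. Note for later on the pairing: the methyl-bearing alkyne carbon bonds to the methylene end, and the alkyne carbon with the dimethoxymethyl group bonds to the ethyl-bearing carbon.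

The two levels differ in how the energy is computed, not in the structures: the geometries are those of B3LYP-D3(BJ)/def2-SVP; the comparison is of electronic energies in the gas phase; each reaction energy is taken between the separate, relaxed molecules of the two sides.

The reaction energy of this step is -94.1 kcal/mol at M06-2X/def2-TZVP, -99.7 kcal/mol at ωB97M-V/def2-TZVP: the reaction energy shifts by -5.6 kcal/mol.

In this class, with 296 steps counted, the median shift is -4.8 kcal/mol, with eight of ten between -5.7 kcal/mol and -4.2 kcal/mol; this step, one of those counted, lies inside that span.

On a further step of the class, the estimate of the reaction energy at ωB97M-V/def2-TZVP is the value at M06-2X/def2-TZVP less 4.8 kcal/mol, allowing 0.9 kcal/mol, as far as that span reaches from the median; what the margin covers is the shift's spread among the counted steps, not the error of either level.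

For this step the rule yields -94.1 kcal/mol less 4.8 kcal/mol, that is -98.9 kcal/mol; at ωB97M-V/def2-TZVP the calculation gives -99.7 kcal/mol; the difference, 0.8 kcal/mol, is inside the margin.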